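`C[C:9](C)=[N+:2]=[N-:3].CCO[CH:4]=[C:7](C)C>>CCO[CH:4]1[C:9](C)(C)[N:2]=[N:3][C:7]1(C)C`

`C[C:9](C)=[N+:2]=[N-:3].COC[CH:4]=[C:7](C)C>>COC[CH:4]1[C:9](C)(C)[N:2]=[N:3][C:7]1(C)C`

Read from left to right, both reactions drawn here are of one class: each is a 1,3-dipolar cycloaddition of a diazo compound to an alkene.

The single change between the two structures is the group on C4: an ethoxy group in the ethoxy member, a methoxymethyl group in the methoxymethyl member. In the ethoxy member the oxygen is bonded to C4 itself; in the methoxymethyl member a methylene carbon stands between C4 and the oxygen. In each alkene, C4 carries that group and one hydrogen and is joined by a double bond to C7, which bears two methyl groups. The diazo compound is the same in both reactions: C9 carries two methyl groups and is doubly bonded to N2, which is doubly bonded to the terminal N3; N2 bears the formal positive charge and N3 the formal negative charge. Two bonds form, C9-C4 and N3-C7, so the changed group sits on an atom that gains a bond. As drawn, no bond breaks outright: C9-N2 drops to a single bond, and C4-C7 drops to a single bond. Each product is a five-membered ring of C4, C9, N2, N3 and C7, with a double bond between N2 and N3, two methyl groups on each of C9 and C7, and, on C4, one hydrogen with the ethoxy or methoxymethyl group.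

The zero of both barriers is the separated molecules; two barriers that lie 1.0 kcal/mol or less apart count as too close to call; the kind of energy and the medium stay the same throughout: electronic energy, in the gas phase; the geometries come from B3LYP-D3(BJ)/def2-SVP for both levels.

At B3LYP-D3(BJ)/def2-SVP the calculation gives 12.8 kcal/mol for the ethoxy member and 9.7 kcal/mol for the methoxymethyl member, a gap of 3.1 kcal/mol with the methoxymethyl member as the lower.

The ethoxy member's barrier stands at 16.0 kcal/mol and the methoxymethyl member's at 13.8 kcal/mol at B3LYP-D3(BJ)/def2-TZVP; the gap is 2.2 kcal/mol, and the lower barrier is the methoxymethyl member's.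

The change from B3LYP-D3(BJ)/def2-SVP to B3LYP-D3(BJ)/def2-TZVP moves the ethoxy member's barrier by +3.2 kcal/mol and the methoxymethyl member's by +4.1 kcal/mol; the gap between the two, counted as the methoxymethyl member's barrier less the ethoxy member's, changes from -3.1 kcal/mol to -2.2 kcal/mol, by 0.9 kcal/mol.

Taking the counted pairs of the class together, 144 pairs of 164 reactions, the same change of level moves a barrier by 2.4 kcal/mol in the median and a pair's gap by 0.3 kcal/mol, sizes without sign; eight of ten gaps move by 0.7 kcal/mol or less; where the gap is called at B3LYP-D3(BJ)/def2-SVP, in 120 pairs, the order holds at B3LYP-D3(BJ)/def2-TZVP in 115, turns in none and is too close to call in 5; this pair is one of those counted.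

As for a further pair of this class, the estimate of the gap at B3LYP-D3(BJ)/def2-TZVP is the gap at B3LYP-D3(BJ)/def2-SVP, to within 0.7 kcal/mol in eight cases of ten; a barrier by itself moves by 2.4 kcal/mol in the median, at least twice as far as a gap (0.3 kcal/mol); what is counted is what the change of level does to a pair's gap, not the error of either level.

The gap of this pair moves by 0.9 kcal/mol, which lies beyond the 0.7 kcal/mol that covers eight cases of ten; the methoxymethyl member has the lower barrier at B3LYP-D3(BJ)/def2-SVP and at B3LYP-D3(BJ)/def2-TZVP alike: the order holds.

How often such an estimate holds was counted on some computed cases of the class; for further cases it may hold less often.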